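The bonds that have to be made and broken are named by the atom labels of the step `[H]/N=[C:3](/C)[NH:1][CH2:9][O:5]C>>[NH:1]=[CH2:9].[H]/N=[C:3](/C)[O:5]C`. By its class are meant the steps of two public data sets, computed anew, that share its pattern of bonds formed, broken and changed in order between the same elements. The reactant is an amidine. C3 is the amidine carbon, and it carries a methyl group, a doubly bonded imino nitrogen with its hydrogen, and N1 as the singly bonded amino nitrogen. N1 bears one hydrogen and is joined to the methylene carbon C9. C9 has two hydrogens and a single bond to O5, the oxygen of a methoxy group. The atoms C9 and O5 thus belong to a methoxymethyl substituent on N1, and C3 and O5 stand three bonds apart as drawn. One molecule enters the step and two leave it. C3-O5 is the one bond that forms. N1-C3 breaks, and C9-O5 breaks. C9-N1 rises to a double bond. O5 keeps its methyl group on both sides of the arrow. Each hydrogen stays on its atom as drawn: one on N1, two on C9. The methyl group and the imino group on C3 appear unchanged in the product. At the saddle point the reacting atoms N1, C3, O5 and C9 form a ring of four atoms. The products are two separate molecules. One is methanimine, with its new double bond between C9 and N1. The other is methyl acetimidate, in which C3 now bears O5 in the position that N1 held. Gas phase, electronic energies, barriers from the minimum at the reactant end of the path; the geometries come from B3LYP-D3(BJ)/def2-SVP. 77.1 kcal/mol at M06-2X/def2-TZVP, 74.0 kcal/mol at ωB97M-V/def2-TZVP: this step's barrier moves by -3.1 kcal/mol between the two. The 143 steps of its class computed alike show -3.2 kcal/mol in the median for that change, eight of ten between -3.8 kcal/mol and -2.0 kcal/mol: this step lies inside that span. In eight of ten or more of these steps the class's median, added to the barrier at M06-2X/def2-TZVP, gave the barrier at ωB97M-V/def2-TZVP to within 1.2 kcal/mol: on a next step of the class computed alike allow for that much. This step's own sum, 73.9 kcal/mol, misses its barrier at ωB97M-V/def2-TZVP by 0.1 kcal/mol: within the allowance; without the median added the miss is 3.1 kcal/mol; this step is one of the 143 steps counted.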